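As drawn, both members start from `CCC[C:7]#[N+:2][S-:8]`, with C7 and S8 at its two ends. The second molecule is `[CH2:3]=[CH:5]OC(=O)OC` in the methoxycarbonyloxy member and `[CH2:3]=[CH:5]C=O` in the formyl member, each with a methylene end, C3, and a substituted carbon, C5. C7-C5 forms, S8-C3 forms, C7-N2 drops to a double bond and C5-C3 drops to a single bond. The one change sits on C5, an atom of a new bond: a methoxycarbonyloxy group joined through oxygen, or a formyl group joined through carbon.

What should that change do, judged from the structures alone? The forecaster reasoned that the shared molecule would have a high filled orbital and would react fastest with an alkene carrying a conjugated acceptor. It reasoned that the formyl group would lower the empty orbital of its alkene. It expected the oxygen of the methoxycarbonyloxy group to donate into the double bond and to do little for that empty orbital. It concluded that the orbital gap would be wider for that member. It expected the formyl member to have the lower barrier and guessed a size for the gap.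

In the calculation, the level is ωB97M-V/def2-TZVP//B3LYP-D3(BJ)/def2-SVP in the gas phase and the energies are given in electronic energy, unless something else is named; a barrier is counted from the separated molecules. The blind forecast that the formyl member would have the lower barrier holds: the barrier in electronic energy above the separated molecules at ωB97M-V/def2-TZVP//B3LYP-D3(BJ)/def2-SVP in the gas phase for the methoxycarbonyloxy member, 10.7 kcal/mol, is higher than that for the formyl member, 1.5 kcal/mol. On the size of the gap, the blind forecast of 3.5 kcal/mol for the gap by which the formyl member would lie below the other, both barriers taken in electronic energy above the separated molecules at ωB97M-V/def2-TZVP//B3LYP-D3(BJ)/def2-SVP in the gas phase, came out 5.7 kcal/mol too small. As computed, the barrier in electronic energy above the separated molecules at ωB97M-V/def2-TZVP//B3LYP-D3(BJ)/def2-SVP in the gas phase of the methoxycarbonyloxy member lies 9.2 kcal/mol above that of the formyl member.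

What differs at the two transition states? To compare them, one definition is needed: by bond order is meant the Wiberg bond order in the IAO basis, by charge the IAO charge, at B3LYP-D3(BJ)/def2-SVP. How far along is each? The transition state is early in both members.

The group stands on C5. The next bond to ask about is C7-C5. How long is it at each transition state? C7-C5 at the transition state of the formyl member, 2.31 Å, is longer than that bond at the transition state of the methoxycarbonyloxy member, 2.22 Å. The other new bond closes at the methylene end. What length does S8-C3 have? S8-C3 at the transition state of the formyl member, 2.49 Å, is shorter than that bond at the transition state of the methoxycarbonyloxy member, 2.66 Å. Is either bond further along in the methoxycarbonyloxy member? At the transition state of the methoxycarbonyloxy member, C7-C5 and S8-C3 are about equally far along.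

Where does each step end? In the calculation, the reaction energy in electronic energy between the separate, relaxed molecules of the two sides at ωB97M-V/def2-TZVP//B3LYP-D3(BJ)/def2-SVP in the gas phase for the methoxycarbonyloxy member, -49.0 kcal/mol, is lower than that for the formyl member, -46.7 kcal/mol.

Which charges sit on the reacting atoms? Start with the atom that carries the group: the charge on C5 at the transition state of the methoxycarbonyloxy member, 0.01 e, is more positive than that at the transition state of the formyl member, -0.23 e. At the methylene end, the charge on C3 at the transition state of the methoxycarbonyloxy member, -0.30 e, is more negative than that at the transition state of the formyl member, -0.26 e. On the sulfur, the charge on S8 at the transition state of the formyl member, 0.07 e, is more positive than that at the transition state of the methoxycarbonyloxy member, 0.03 e. That leaves the carbon of the shared molecule: the charge on C7 at the transition state of the methoxycarbonyloxy member, 0.11 e, is more negative than that at the transition state of the formyl member, 0.16 e.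

Does the barrier go along with the charge on C7 at the transition state?

In this pair the lower barrier in electronic energy above the separated molecules at ωB97M-V/def2-TZVP//B3LYP-D3(BJ)/def2-SVP in the gas phase goes with the more positive charge on C7 at the transition state.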